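Look at what you have in front of you, `C[C:3](=O)[N:5](N)[CH:7]=O>>C[CH:3]=O.N[N:5]=[C:7]=O`, and read the groups off the drawing: an acetyl group and a formyl group both sit on N5, and an amino group is the third substituent on that nitrogen.

What changes in this step is this: a carbon-hydrogen bond forms, a carbon-hydrogen bond breaks, a carbon-nitrogen bond breaks and a carbon-nitrogen single bond becomes a double bond; the class of this step holds steps that start from one molecule, taken from two public data sets and computed anew, that share one pattern of such changes with it.

In the steps of one class the same bonds change and the same ones share an atom; the members have at most 10 non-hydrogen atoms.

What is the reactant, then? You have a hydrazine with both acyl groups on the same nitrogen. Which atoms carry the change? C3 is the carbonyl carbon of the acetyl group: it bears a methyl group and a doubly bonded oxygen, and its third bond runs to N5. C7 is the carbonyl carbon of the formyl group: it bears a doubly bonded oxygen, H7 and N5. N5 joins these two carbons.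

What happens to H7? The C7-H7 bond breaks, and H7 is the hydrogen of the new C3-H7 bond. The N5-C3 bond breaks, and N5-C7 rises to a double bond. At the saddle point, C3, N5, C7 and H7 form a ring of four atoms.

And what do you get? You get two molecules. One is acetaldehyde, `C[CH:3]=O`, where C3 now bears the former H7 in place of N5. The other is an isocyanate, `N[N:5]=[C:7]=O`, where C7 has lost its hydrogen and carries double bonds to N5 and to oxygen.

In this class one molecule passes through the saddle point; level, geometries and harmonic frequencies: B3LYP-D3(BJ)/def2-SVP; an ideal gas, 298.15 K, 1 atm; barriers count from the minimum at the reactant end of the path.

To the electronic barrier are added the changes in zero-point energy and thermal enthalpy and the entropy term, which is minus the temperature times the change in entropy.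

For this step the calculation gives 69.7 kcal/mol in electronic energy and 65.2 kcal/mol in free energy: its correction is -4.5 kcal/mol.

-0.6 kcal/mol is the entropy term by itself: translation and nearly all rotation of the single molecule carry through to the saddle point unchanged.

In the 83 steps counted for this class the median correction is -3.5 kcal/mol, four in five from -5.1 kcal/mol to -2.4 kcal/mol; this step's correction lies inside that range.

With 3.5 kcal/mol taken off, the electronic barrier met the barrier in free energy within 1.6 kcal/mol in at least four of five counted steps; the same serves for a further step of the class.

The rule's answer for this step is 66.2 kcal/mol, the calculated barrier 65.2 kcal/mol; they part by 1.0 kcal/mol: inside the margin.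

How often such an estimate holds was counted on some computed cases of the class; for further cases it may hold less often.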